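`CS[C:8](=[S:4])[O:3][CH2:9][CH2:7]CC#N>>CS[C:8]([SH:4])=[O:3].N#CC[CH:7]=[CH2:9]`

`CS[C:8](=[S:4])[O:3][CH2:9][CH2:7]c1c(F)c(F)c(F)c(F)c1F>>CS[C:8]([SH:4])=[O:3].Fc1c(F)c(F)c([CH:7]=[CH2:9])c(F)c1F`

The two reactions drawn here belong to one class: read from left to right, each is a Chugaev elimination.

The cyanomethyl member and the pentafluorophenyl member share one reacting core. Each reactant is a xanthate ester: C8 carries a methylthio group, a double bond to S4 and a single bond to O3, and O3 is joined to the methylene carbon C9, which is joined in turn to C7. C7 bears H7 and one further group. In both reactions the H7-S4 bond forms, while the H7-C7 and C9-O3 bonds break. C7-C9 rises to a double bond, O3-C8 rises to a double bond and C8-S4 drops to a single bond. At the transition state the reacting atoms S4, C8, O3, C9, C7 and H7 form a ring of six atoms.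

The one group that is changed is the group on C7, an atom that gives up its bond to H7. In the cyanomethyl member this group is a methylene carbon bonded to C7, and that carbon carries the cyano group. In the pentafluorophenyl member it is a benzene ring bonded directly to C7 through one ring carbon, with a fluorine atom on each of the other five.

Each reaction gives two products. One is common to both: C8 carries the methylthio group, a double bond to O3, and S4, which bears the former H7. The other is a terminal alkene with its double bond between C7 and C9, and C7 holds the cyanomethyl group or the pentafluorophenyl group.

Either member's barrier starts from the reactant at its lowest located minimum; gaps of 1.0 kcal/mol or less are left uncalled; both levels use one set of geometries, optimised at B3LYP-D3(BJ)/def2-SVP; the barriers are given in electronic energy, in the gas phase.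

At B3LYP-D3(BJ)/def2-SVP the calculation gives 41.0 kcal/mol for the cyanomethyl member and 38.9 kcal/mol for the pentafluorophenyl member, a gap of 2.1 kcal/mol with the pentafluorophenyl member as the lower.

For the cyanomethyl member the barrier at B3LYP-D3(BJ)/def2-TZVP is 38.7 kcal/mol, for the pentafluorophenyl member it is 37.9 kcal/mol; at 0.8 kcal/mol apart the two are too close to call.

With the change of level the cyanomethyl member's barrier moves by -2.3 kcal/mol and the pentafluorophenyl member's by -1.0 kcal/mol; taken as the pentafluorophenyl member's barrier less the cyanomethyl member's, the gap is -2.1 kcal/mol at B3LYP-D3(BJ)/def2-SVP and -0.8 kcal/mol at B3LYP-D3(BJ)/def2-TZVP, a move of 1.3 kcal/mol.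

Across 75 counted pairs of 92 reactions in this class, a gap moves by 0.6 kcal/mol in the median where a barrier moves by 1.8 kcal/mol (sizes alone), and by 1.1 kcal/mol or less in eight pairs of ten; the order that is called at B3LYP-D3(BJ)/def2-SVP, in 56 pairs, stands at B3LYP-D3(BJ)/def2-TZVP in 43, is turned round in none and is too close to call in 13; this pair is one of those counted.

As for a further pair of this class, the estimate of the gap at B3LYP-D3(BJ)/def2-TZVP is the gap at B3LYP-D3(BJ)/def2-SVP, to within 1.1 kcal/mol in eight cases of ten; a single barrier is another matter: its median move, 1.8 kcal/mol, is at least twice the gap's, 0.6 kcal/mol; these numbers leave aside how near either level comes to the truth.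

This pair's gap moves by 1.3 kcal/mol, beyond the allowance of 1.1 kcal/mol; and the order that is called at B3LYP-D3(BJ)/def2-SVP cannot be called at B3LYP-D3(BJ)/def2-TZVP.

How often such an estimate holds was counted on some computed cases of the class; for further cases it may hold less often.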